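Which barrier is the lower when the ring in `C[C@H:2]1[CH:7]=[C:3](c2cccc(F)c2)[CH2:9][C:6]1=[O:4]` loses carbon monoxide to give an E-alkene or a Z-alkene, and how do the two transition states differ?

The ring has five atoms: C6, C2, C7, C3 and C9. C6 is the carbonyl carbon, with O4 on it, and its two ring neighbours are C2 and C9. C2 bears a methyl group and one hydrogen, while C9 is a bare methylene. C3 carries the fluorophenyl group and is double-bonded to C7, which holds one hydrogen. The second path is drawn from `C[C@@H:2]1[CH:7]=[C:3](c2cccc(F)c2)[CH2:9][C:6]1=[O:4]`, the same ring with the opposite handedness at C2. The two drawings are mirror images, and either enantiomer can take either path.

Both paths change the same bonds. C2-C6 breaks, C9-C6 breaks, and carbon monoxide leaves. C2-C7 rises to a double bond, C3-C9 rises to a double bond, C6-O4 rises to a triple bond, and C7-C3 drops to a single bond. The E-alkene path runs `C[C@H:2]1[CH:7]=[C:3](c2cccc(F)c2)[CH2:9][C:6]1=[O:4]>>C/[CH:2]=[CH:7]/[C:3](c1cccc(F)c1)=[CH2:9].[C-:6]#[O+:4]`. The Z-alkene path runs `C[C@@H:2]1[CH:7]=[C:3](c2cccc(F)c2)[CH2:9][C:6]1=[O:4]>>C/[CH:2]=[CH:7]\[C:3](c1cccc(F)c1)=[CH2:9].[C-:6]#[O+:4]`. The two products differ at the C2-C7 double bond, where the methyl group and C3 stand on opposite sides in the E-alkene and on the same side in the Z-alkene.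

The forecaster reasoned that the two paths would be separated only by the direction in which C2 would rotate during the opening. Outward rotation would swing the methyl group away from the forming diene and give the E-alkene. Inward rotation would give the Z-alkene, and the forecaster mistakenly thought that it would push the methyl group toward the hydrogen on C7, when in fact it turns the group away from that hydrogen and toward C9. The forecaster thought that this inward position would already be felt at the transition state. The forecaster thought that the hydrogens on C9 would not tell the paths apart. The forecaster reasoned that the product side would push the same way. The forecaster expected that the E-alkene path would have the lower barrier. The forecaster judged that the gap would be the margin typical of a methyl group forced inward rather than outward.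

All energies below follow one convention: energies are given in electronic energy at ωB97M-V/def2-TZVP//B3LYP-D3(BJ)/def2-SVP in the gas phase, unless something else is named, and a barrier is counted from the reactant at its lowest located minimum. On the ordering of the two barriers, the blind forecast that the E-alkene path would have the lower barrier holds: the barrier in electronic energy above the reactant at its lowest located minimum at ωB97M-V/def2-TZVP//B3LYP-D3(BJ)/def2-SVP in the gas phase on the Z-alkene path, 60.3 kcal/mol, is higher than that on the E-alkene path, 54.9 kcal/mol. The blind forecast of 4.0 kcal/mol for the gap by which the E-alkene path would lie below the other, both barriers taken in electronic energy above the reactant at its lowest located minimum at ωB97M-V/def2-TZVP//B3LYP-D3(BJ)/def2-SVP in the gas phase, came out 1.4 kcal/mol too small, which counts as a hit.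

The E-alkene path is favoured over the Z-alkene path, of the paths computed: the barrier in electronic energy above the reactant at its lowest located minimum at ωB97M-V/def2-TZVP//B3LYP-D3(BJ)/def2-SVP in the gas phase of the E-alkene path lies 5.4 kcal/mol below that of the Z-alkene path. The same two saddle points also have a second pair of barriers: the barrier in electronic energy above the reactant at its lowest located minimum at B3LYP-D3(BJ)/def2-SVP in the gas phase on the Z-alkene path, 58.0 kcal/mol, is higher than that on the E-alkene path, 52.9 kcal/mol. Now the two sides of the overall change: the reaction energy in electronic energy between the separate, relaxed molecules of the two sides at ωB97M-V/def2-TZVP//B3LYP-D3(BJ)/def2-SVP in the gas phase on the E-alkene path, 24.8 kcal/mol, is lower than that on the Z-alkene path, 27.2 kcal/mol.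

The structures of the saddle points come next, and the bonds to watch are the two that leave C6. One saddle point shows C2-C6 at 2.18 Å and C9-C6 at 2.05 Å at the E-alkene transition state, the other C2-C6 at 2.13 Å and C9-C6 at 2.16 Å at the Z-alkene transition state. The bond orders are of Wiberg's kind, in the IAO basis, at B3LYP-D3(BJ)/def2-SVP. On that measure, C2-C6 has covered 62% of the way to its product bond order at the E-alkene transition state, and C9-C6 has covered 54% of the way to its product bond order. On the other path, C2-C6 has covered 60% of the way to its product bond order at the Z-alkene transition state, and C9-C6 has covered 60% of the way to its product bond order. C9-C6 and C2-C6 are about equally far along at the Z-alkene transition state. The transition state is central in both paths.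

Set side by side, the saddle points can be compared one bond at a time. For the bond to the methyl-bearing carbon, C2-C6 at the E-alkene transition state, 2.18 Å, is longer than that bond at the Z-alkene transition state, 2.13 Å. In bond order, the share of its change in bond order that C2-C6 has made at the Z-alkene transition state, 60%, and that at the E-alkene transition state, 62%, are about the same. The bond to the methylene carbon comes next: C9-C6 at the Z-alkene transition state, 2.16 Å, is longer than that bond at the E-alkene transition state, 2.05 Å. Its bond order gives a second comparison: the share of its change in bond order that C9-C6 has made at the Z-alkene transition state, 60%, is larger than that at the E-alkene transition state, 54%.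

Does the C9-C6 distance at the transition state go along with the barrier here?

In this pair the lower barrier in electronic energy above the reactant at its lowest located minimum at ωB97M-V/def2-TZVP//B3LYP-D3(BJ)/def2-SVP in the gas phase goes with the shorter C9-C6 distance at the transition state.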